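`Br[C:8]([CH:2]=[CH2:7])=[CH2:3].C[CH:1]=[O:6]>>C[C@H:1]1[CH2:7][CH:2]=[C:8](Br)[CH2:3][O:6]1`

`Br[C:8]([CH:2]=[CH2:7])=[CH2:3].FC(F)(F)[CH:1]=[O:6]>>FC(F)(F)[C@H:1]1[CH2:7][CH:2]=[C:8](Br)[CH2:3][O:6]1`

The two reactions drawn here belong to one class: read from left to right, each is a hetero-Diels-Alder reaction of a diene with a heterodienophile.

The single change between the two structures lies on C1 of the carbonyl partner: the methyl member carries a methyl group on that atom, the trifluoromethyl member a trifluoromethyl group. C1 gains a bond in the reaction, which places the changed group directly on a reacting atom. The carbonyl partner is acetaldehyde in the methyl member and trifluoroacetaldehyde in the trifluoromethyl member; in each, C1 also bears one hydrogen and is doubly bonded to O6. The diene is common to both members: a chain of four carbons running C3, C8, C2, C7, with a bromine atom on C8 and double bonds at C8-C3 and C7-C2. In both reactions two bonds form: C7-C1 joins one diene terminus to the carbonyl carbon, and C3-O6 joins the other terminus to the carbonyl oxygen. No bond is lost outright. C8-C3, C7-C2 and C1-O6 each drop to a single bond, and C2-C8 rises to a double bond. Each product is a dihydropyran, a six-membered ring of O6, C1, C7, C2, C8 and C3. Bromine remains on C8, and C1 is a stereocentre bearing its group, one hydrogen, C7 and O6.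

The geometries come from B3LYP-D3(BJ)/def2-SVP for both levels; both members' barriers are counted from the separated molecules; two barriers that lie 1.0 kcal/mol or less apart count as too close to call; the kind of energy and the medium stay the same throughout: electronic energy, in the gas phase.

The barriers at B3LYP-D3(BJ)/def2-SVP are 22.0 kcal/mol for the methyl member and 12.7 kcal/mol for the trifluoromethyl member, a gap of 9.3 kcal/mol with the trifluoromethyl member as the lower.

The methyl member comes to a barrier of 25.6 kcal/mol at B3LYP-D3(BJ)/def2-TZVP, the trifluoromethyl member to one of 17.1 kcal/mol, a gap of 8.5 kcal/mol with the trifluoromethyl member as the lower.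

With the change of level the methyl member's barrier moves by +3.6 kcal/mol and the trifluoromethyl member's by +4.4 kcal/mol; the gap, the trifluoromethyl member's barrier less the methyl member's, goes from -9.3 kcal/mol to -8.5 kcal/mol: a move of 0.8 kcal/mol.

Over 509 counted pairs, made of 516 reactions of this class, a barrier's move has a median size of 3.8 kcal/mol, a gap's move one of 0.3 kcal/mol, and eight of ten gaps move by no more than 0.9 kcal/mol; where the gap is called at B3LYP-D3(BJ)/def2-SVP, in 357 pairs, the order holds at B3LYP-D3(BJ)/def2-TZVP in 334, turns in 1 and is too close to call in 22; this pair is one of those counted.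

Should a further pair of this class come up, the estimate of the gap at B3LYP-D3(BJ)/def2-TZVP is the gap at B3LYP-D3(BJ)/def2-SVP, to within 0.9 kcal/mol in eight cases of ten; a barrier by itself moves by 3.8 kcal/mol in the median, at least twice as far as a gap (0.3 kcal/mol); these numbers are on the change of level alone, not on how true either level is.

This pair's own move of the gap, 0.8 kcal/mol, lies within the 0.9 kcal/mol of eight in ten; the pair's order holds: the trifluoromethyl member has the lower barrier at B3LYP-D3(BJ)/def2-SVP and at B3LYP-D3(BJ)/def2-TZVP.

How often such an estimate holds was counted on some computed cases of the class; for further cases it may hold less often.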